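`[H]/N=N\[N:2]=[CH2:9].C[CH:7](C)[CH2:8][NH2:1]`

Which bonds have to be made and broken, C7-C9 and H1-N2 against C7-C8 and N1-H1, in `[H]/N=N\[N:2]=[CH2:9].C[CH:7](C)[CH2:8][NH2:1]>>[H]/N=N\[NH:2][CH2:9][CH:7](C)C.[NH:1]=[CH2:8]`, and what barrier does the calculation give for this step?

Sorted by what happens to the bonds, this step stands with steps that start from two molecules, from a public data set, recomputed at one level, in which likewise a carbon-carbon bond forms, a hydrogen-nitrogen bond forms, a carbon-carbon bond breaks, a hydrogen-nitrogen bond breaks, a carbon-nitrogen single bond becomes a double bond and a carbon-nitrogen double bond becomes a single bond. In the steps of one class the same bonds change and the same ones share an atom; the members have at most 10 non-hydrogen atoms.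

One reactant is an open chain of three nitrogen atoms. At one end stands a nitrogen bearing a single hydrogen, joined by a double bond to the central nitrogen; the central nitrogen is singly bonded to N2, and N2 carries a double bond to the methylene carbon C9. The other reactant is isobutylamine: N1 bears H1 and a second hydrogen and is joined to the methylene carbon C8, and C8 is joined to the methine carbon C7, which bears two methyl groups and one hydrogen. At the saddle point the reacting atoms N1, H1, N2, C9, C7 and C8 form a ring of six atoms, taken in that sequence. C7-C8 breaks and C7-C9 forms. N1-H1 breaks and H1-N2 forms. C8-N1 rises to a double bond, and C9-N2 drops to a single bond. One product is the chain of three nitrogens with N2 bearing the former H1 and an isobutyl group made up of C9, C7 and the two methyl groups; the other is methanimine, with one hydrogen on N1 and two on C8.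

Measured from the separated molecules, the two barriers share one level, B3LYP-D3(BJ)/def2-SVP, which also gave geometries and harmonic frequencies; each gas counts as ideal, 1 atm, 298.15 K; in this class two molecules meet at the saddle point. From electronic to Gibbs free energy a barrier adds three changes: zero-point energy, thermal enthalpy, and entropy times minus the temperature. A correction of +11.2 kcal/mol leads from this step's barrier of 63.5 kcal/mol in electronic energy to 74.7 kcal/mol in free energy. Two molecules become one unit at the saddle point, so free motion turns into vibration: the entropy term alone comes to +12.5 kcal/mol. Four in five of 91 counted steps of the class show a correction from +8.4 kcal/mol to +11.7 kcal/mol, median +10.5 kcal/mol; this step's correction lies inside that range. To estimate a further step of this class, add 10.5 kcal/mol to its electronic barrier and expect to be within 2.1 kcal/mol, as for at least four in five counted steps. On this step the rule predicts 74.0 kcal/mol, the calculation finds 74.7 kcal/mol, 0.7 kcal/mol away, inside the margin. With the geometries unchanged, a better level, ωB97M-V/def2-TZVP, gives this step an electronic barrier of 76.3 kcal/mol.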